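Both sides of this step hold the same bonds, the same piperidine ring with its carboxylic acid, and the same hydrazone chain: `[c:9]1([F:2])[c:6](-[c:1]2[c:3](ccc[cH:10]2)/[CH:4]=N/NC[C@@H]2CNC[C@H](C(=O)O)C2)[cH:7]ccc1F`. The moving part is the bond C1-C6, which joins the benzene ring at the end of the chain to a benzene ring bearing fluorine. What happens here is a rotation about the bond linking two aromatic rings, by way of the flat form. Next to the axis, C3 bears an alkene or imine carbon, C10 bears a hydrogen, C9 bears a fluorine and C7 bears a hydrogen. Behind energies and coordinates stands OrbMol v2, which is a neural network potential.

The forecaster first weighed the ortho positions and judged this crossing the gentler of the available flat routes, as it kept the side chain on C3 and the fluorine F2 away from each other. The main cost was placed in the side chain passing H7, which the forecaster likened to a small vinyl-like group sliding past a hydrogen. That group was flat, and the forecaster reasoned that it could rotate out of the ring plane at the barrier top while the ring bonds splayed outward, softening the encounter. The meeting of F2 with H10 was counted as a minor extra cost, given the small size of fluorine and a mild electrostatic attraction. Some conjugation regained between the rings in the flat form was taken to offset a little of the strain. The barrier was accordingly placed well above that of plain biphenyl and far below that of a heavily hindered biaryl. At the start, the forecaster pictured the rings strongly twisted yet short of perpendicular, with the distant piperidine acid a mere spectator.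

The potential mimics ωB97M-V/def2-TZVPD. The angle between the two ring planes moves from about 60° through 5° in the transition structure to about 60°. On the twist at the start the forecaster offered 57°, which is about 3° too narrow. At the saddle point C3 faces C7 and C10 faces C9. A second flat form, C3 beside C9, was left out. Where C3 passes C7, H4···H7 closes to 2.00 Å at the saddle. Where C10 passes C9, the nearest approach is H10···F2 at 1.97 Å. C1-C6 runs from 1.49 Å through 1.51 Å in the transition structure to 1.49 Å. The torsion C3-C1-C6-C9 measures 173° in the transition structure. The piperidine ring and its carboxylic acid lie far along the chain from C1-C6. Gas-phase electronic energy is meant, measured from the starting minimum. The rotation requires a climb of 13.1 kcal/mol to the saddle point. The barrier belongs to one initial conformer. End minus start is 0.7 kcal/mol, too little to call one the lower. The guess for the barrier, 8.0 kcal/mol, was 5.1 kcal/mol too low.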